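`CN1CN(C)C2(CCN(C(=O)O[CH2:4][C@@H:2]3[N:5](S(=O)(=O)c4ccc(Cl)cc4)[C@@H:6]([c:8]4cc(F)cc(F)c4)[CH2:1][CH2:3][CH2:7]3)CC2)C1=O`

A: The part that moves is the ring C2-C7-C3-C1-C6-N5 of this molecule: `CN1CN(C)C2(CCN(C(=O)O[CH2:4][C@@H:2]3[N:5](S(=O)(=O)c4ccc(Cl)cc4)[C@@H:6]([c:8]4cc(F)cc(F)c4)[CH2:1][CH2:3][CH2:7]3)CC2)C1=O`.

B: N5 carries the chlorophenyl sulfonyl group, C2 carries the methylene C4 of the carbamate, and C6 carries the difluorophenyl ring through C8. The carbamate nitrogen belongs to another piperidine ring, spiro-joined to an imidazolidinone, and that far end stays a spectator.

A: What happens here is a piperidine ring leaving its chair.

B: The chair is the one in which C4 on C2 is axial and C8 on C6 is equatorial.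

A: Both energies and geometries were taken from OrbMol v2 (a neural network potential).

B: The forecast came first, from the drawing and the motion alone.

A: The forecaster began at N5, whose sulfonyl group left the nitrogen nearly flat, with its bond to sulfur close to the mean ring plane. An equatorial group on C2 or C6 then nearly eclipsed the sulfonyl group, which made the axial site on C2 a comfortable home for C4, while the trans arrangement held the difluorophenyl ring equatorial on C6, pressed against a sulfonyl oxygen or the chlorophenyl ring. A simple ring flip offered no relief, the forecaster noted, for it only swapped the roles of the substituents and left the aryl ring axial. The twist-boat looked like the natural place for a trans pair, with both groups pseudo-axial on opposite faces and the aryl ring turned away from the sulfonyl group, and its customary penalty seemed set to shrink considerably, despite some loss of gauche contacts and of attraction between the aryl ring and the sulfonyl group in the gas phase. The way up demanded eclipsing along C7-C3-C1 and C3-C1-C6. The flattened nitrogen already supplied part of the half-chair geometry, which pulled the barrier under its normal value, even as the large groups still had to swing past each other. The forecaster settled on a modest barrier and a small positive endpoint.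

B: Now the calculation, point by point. The path starts from this chair, which need not be the lower one.

A: From the chair the ring passes to a twist-boat.

B: Gas-phase electronic energy is meant, measured from the first minimum.

A: The path crosses a 7.5 kcal/mol barrier.

B: The path started from a single initial conformer.

A: The step ends 1.6 kcal/mol above its start. The twist-boat holds a barrier of 5.9 kcal/mol for the way back.

B: The ring's puckering amplitude goes from 0.56 Å in the chair to 0.55 Å at the top and to 0.78 Å in the twist-boat.

A: The angle sum at N5 reads 357° at the top, against about 355° in the chair and about 360° in the twist-boat.

B: The potential imitates ωB97M-V/def2-TZVPD.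

A: The guess of 7.5 kcal/mol for the barrier met the computed value.

B: The guess for end minus start, 2.5 kcal/mol, came out 0.9 kcal/mol too high.

A: Other ways out of this chair, and the other chair, were not computed.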